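`CC[N:9]=[N+:5]=[N-:2].COC(=O)[C:3]#[N:7]`

The bonds to be made are N9-C3 and N2-N7, read from `CC[N:9]=[N+:5]=[N-:2].COC(=O)[C:3]#[N:7]>>CC[n:9]1[n:5][n:2][n:7][c:3]1C(=O)OC`. As drawn, from left to right, this step is a 1,3-dipolar cycloaddition of an organic azide to a cyano group. One reactant, `CC[N:9]=[N+:5]=[N-:2]`, is ethyl azide: a chain of three nitrogen atoms, N9, N5 and N2, with the ethyl group on N9, a formal positive charge on the central atom N5 and a formal negative charge on the terminal atom N2. The other reactant, `COC(=O)[C:3]#[N:7]`, is methyl cyanoformate: its cyano group consists of C3 and N7, joined by a triple bond, and C3 is bonded to the carbonyl carbon of a methyl ester group. The two ends of the azide chain are the reacting atoms on that side. N9, the end that carries the ethyl group, bonds to the cyano carbon C3, and N2, the end with no substituent, bonds to the cyano nitrogen N7. The drawing marks no bond as breaking outright. The two new bonds close a five-membered ring of four nitrogen atoms and one carbon atom, `CC[n:9]1[n:5][n:2][n:7][c:3]1C(=O)OC`. C3-N7 is no longer triple in this ring, and the formal charges of the azide are gone. N9 now bears the ethyl group and two ring bonds, and C3 bears the ester group. In this class two molecules meet at the saddle point; its barriers here are measured from the separated molecules, at B3LYP-D3(BJ)/def2-SVP, on that level's own geometries and harmonic frequencies, each gas ideal at 1 atm, 298.15 K. Zero-point energy, thermal enthalpy and entropy all change on the way up; the first two changes, and minus the temperature times the third, make the electronic barrier a free energy of activation. On this step a correction of +13.1 kcal/mol links the electronic barrier, 13.9 kcal/mol, to the barrier in free energy, 27.0 kcal/mol. Taken alone the entropy term amounts to +12.7 kcal/mol; joining two freely moving molecules into one unit at the saddle point trades translation and rotation for vibration. In the 31 steps counted for this class the median correction is +13.6 kcal/mol, four in five from +12.8 kcal/mol to +14.3 kcal/mol; this step's correction lies inside that range. With only the electronic barrier of a further step in hand: add 13.6 kcal/mol, keep 0.8 kcal/mol as margin; at least four of five counted steps lay inside. This step's own sum, 27.5 kcal/mol, misses the computed 27.0 kcal/mol by 0.5 kcal/mol: inside the margin.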